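What has to be known about a reaction is best asked at the reactant end of its path, with every bond still as drawn. There stands `[H]/N=[C:6](\[C:2](C)=[NH+:7]/[CH2-:8])[CH2:3]C`. The structure shows a chain of four labelled atoms: the methylene carbon C8, drawn with a negative charge, is bonded to N7, drawn with a positive charge; N7 is doubly bonded to C2, which carries a methyl group; C2 is singly bonded to C6, the carbon of an imine. C6 also holds an ethyl group through its methylene carbon C3.

The product is `C[C:2](=[C:6]=N)[NH:7][CH2:8][CH2:3]C`. Reading one structure against the other gives the list of changes. C3 leaves C6 and ends on C8: C3-C6 breaks, C8-C3 forms. The ethyl group thus becomes part of a propyl chain on N7. In the drawing C2-C6 rises to a double bond, C2-N7 drops to a single bond, and the formal charges on N7 and C8 are gone.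

A sceptic has several things to ask here. Where do C3, C6 and C8 stand at the start of the stretch in which the bonds change, and what is the energy there? Where on that stretch does the transition state lie, and what are the two carbon-carbon contacts like at that place? How high is the barrier, and what does a second level of theory make of it? Does the path have one stage or several?

Two conventions come in ahead of any number. On the bonds, by bond order is meant the Wiberg bond order in the IAO basis. On the energies, barriers are counted from the minimum at the reactant end of the path; unless something else is named they are given in electronic energy, in the gas phase, at B3LYP-D3(BJ)/def2-SVP.

Now to the start of the stretch, where the thing to look at is the distance from C3 to each of its two partners. According to the calculation, 1% into the stretch of the path in which the bonds change, the electronic energy at B3LYP-D3(BJ)/def2-SVP in the gas phase stands at 22.3 kcal/mol above the minimum at the reactant end of the path; C8-C3 is 2.51 Å long (bond order 0.04), C3-C6 is 1.66 Å long (0.92).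

The next thing to look at is the top of the profile, and its place has to be fixed. On the computed path, the transition state lies at 49% of the stretch of the path in which the bonds change. As a description of that place, judged by how far the bond changes have come, the transition state is central.

What do the same two contacts look like there? The optimised path shows that 49% into the stretch of the path in which the bonds change, the electronic energy at B3LYP-D3(BJ)/def2-SVP in the gas phase stands at 53.2 kcal/mol above the minimum at the reactant end of the path; C8-C3 is 2.18 Å long (bond order 0.43), C3-C6 is 2.10 Å long (0.43).

How does each bond spread its change over the stretch? For the bond being made, C8-C3 reaches half of its change at 54% of the stretch of the path in which the bonds change. For the bond being given up, C3-C6 reaches half of its change at 45% of that stretch.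

On the number of stages, the path has a single stage.

That leaves the height. The migration of C3 has a barrier in electronic energy above the minimum at the reactant end of the path at B3LYP-D3(BJ)/def2-SVP in the gas phase that comes to 53.2 kcal/mol. Single-point energies on the same geometries yield a barrier in electronic energy above the minimum at the reactant end of the path at ωB97M-V/def2-TZVP//B3LYP-D3(BJ)/def2-SVP in the gas phase that comes to 51.1 kcal/mol.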